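The path begins at its reactant end, before any bond has started to change, with two separate molecules. One is the nitrile ylide `c1ccc([C:2]#[N+:4][CH2-:5])cc1`, the other the alkyne `FC(F)(F)C[C:9]#[CH:6]`. The step as a whole is drawn as `c1ccc([C:2]#[N+:4][CH2-:5])cc1.FC(F)(F)C[C:9]#[CH:6]>>FC(F)(F)C[C:9]1=[CH:6][C:2](c2ccccc2)=[N:4][CH2:5]1`. The step drawn here, read from left to right, is a 1,3-dipolar cycloaddition of a nitrile ylide to an alkyne.

The ylide carries a chain of three atoms: C2, N4 and C5. C2 is bonded to a phenyl group and, by a triple bond as drawn, to N4, which bears a formal positive charge. N4 is bonded in turn to C5, a methylene carbon with two hydrogens and a formal negative charge. The alkyne has two carbons joined by a triple bond, C6-C9. C6 is the terminal carbon and bears one hydrogen. C9 bears a methylene group, and that methylene carbon bears a trifluoromethyl group, which places the carbon with the three fluorine atoms one atom removed from C9.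

Two bonds form, C2-C6 and C5-C9. The end of the ylide with the phenyl group thus bonds to the end of the alkyne with the hydrogen, and the methylene end of the ylide bonds to the alkyne carbon with the side chain. No bond breaks in the drawing. C6-C9, drawn triple in the alkyne, is drawn double in the product. The carbon-nitrogen bond between the phenyl-bearing carbon and the central nitrogen goes the same way, from triple to double as drawn, and the product carries no formal charges.

The product is `FC(F)(F)C[C:9]1=[CH:6][C:2](c2ccccc2)=[N:4][CH2:5]1`. It holds a five-membered ring, closed by the two new bonds. The ring runs from C2 through N4, C5, C9 and C6 back to C2. The phenyl group stays on C2, C6 keeps its hydrogen, C5 keeps its two hydrogens, and C9 keeps its side chain. C5 is the one ring atom without a double bond, and the new C2-C6 bond links the carbon-nitrogen double bond to the carbon-carbon double bond.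

Energies are electronic, at B3LYP-D3(BJ)/def2-SVP in the gas phase, counted from the complex of the two partners; how far a bond has come means the share made of its change in Wiberg bond order between the path's two ends. The step has a barrier of 9.6 kcal/mol and a reaction energy of -89.9 kcal/mol. The saddle point in numbers: C2-C6 2.44 Å (bond order 0.21) and C5-C9 2.55 Å (bond order 0.18). 18%: so far, on the mean, the two forming bonds have come at the saddle point; over 207 steps of the class, computed alike, the median is 19%, and the middle eight tenths run from 16% to 20%: this step lies inside that span. Of these steps the half with a reaction energy of -86.8 kcal/mol or under has its saddle points at a median of 18%, the other half at 19%: within a point of each other: in this class the two halves do not part; this step is of the more downhill half. Its class beside two others computed alike, in the order of their median reaction energies; each gives that median and the median of how far the bonds have come at the saddle points: this step's own class, 207 steps: -86.8 kcal/mol, 19%; 2,211 steps of the kind a Claisen-type [3,3]-sigmatropic rearrangement of an allyl vinyl or allyl aryl ether, sulfide or amine: -16.3 kcal/mol, 44%; 709 steps of the kind an electrocyclic ring opening of a cyclobutenone to a vinylketene: -1.0 kcal/mol, 59%. A next step of this step's class has 3 points to allow for around the class's median: eight of ten or more of its steps keep within that.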